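In `C=[C:4](/[C:3](N)=[CH:6]\C)[CH:8](N)[NH2:1]>>[H]/[N:1]=[CH:8]\N.C=[C:4]=[C:3](N)[CH2:6]C` one bond has to be made, C6-H1, and two have to be broken, N1-H1 and C8-C4. H1 passes from N1 to C6. C8-N1 rises to a double bond, C3-C4 rises to a double bond, and C3-C6 drops to a single bond, leaving C4 with double bonds on both sides. The one molecule leaves as two: C8 with its two nitrogens, and the carbon chain that carries the remaining amino group.

At the saddle point the reacting atoms form a ring of six atoms. That saddle point and the minima on both sides were optimised at B3LYP-D3(BJ)/def2-SVP in the gas phase, and every other level discussed here is a single point on those geometries. Two matters are open. How high is the barrier of this step, and what is the reaction energy between the two ends of the path? And how far do those numbers differ from one level of theory to another? The discussion concerns this one saddle point and offers no ranking of the levels.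

For the energies, barriers are counted from the minimum at the reactant end of the path; unless something else is named they are given in electronic energy, in the gas phase, at B3LYP-D3(BJ)/def2-SVP. For this step the calculation finds a barrier in electronic energy above the minimum at the reactant end of the path at B3LYP-D3(BJ)/def2-SVP in the gas phase that comes to 52.5 kcal/mol. The same path carries a reaction energy in electronic energy between the minima at the two ends of the path at B3LYP-D3(BJ)/def2-SVP in the gas phase that comes to 18.0 kcal/mol.

Staying with the same basis set, the calculation arrives at a barrier in electronic energy above the minimum at the reactant end of the path at B3LYP/def2-SVP//B3LYP-D3(BJ)/def2-SVP in the gas phase that comes to 53.0 kcal/mol. Beside it stands a reaction energy in electronic energy between the minima at the two ends of the path at B3LYP/def2-SVP//B3LYP-D3(BJ)/def2-SVP in the gas phase that comes to 14.2 kcal/mol. Going from B3LYP-D3(BJ)/def2-SVP to B3LYP/def2-SVP//B3LYP-D3(BJ)/def2-SVP, in electronic energy in the gas phase, moves the barrier, counted from the minimum at the reactant end of the path, by 0.5 kcal/mol, which counts as about the same.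

Two levels remain, and their names differ from the geometry's own in both parts. On those geometries the first of them yields a barrier in electronic energy above the minimum at the reactant end of the path at M06-2X/def2-TZVP//B3LYP-D3(BJ)/def2-SVP in the gas phase that comes to 57.1 kcal/mol. For the two ends of the step there is a reaction energy in electronic energy between the minima at the two ends of the path at M06-2X/def2-TZVP//B3LYP-D3(BJ)/def2-SVP in the gas phase that comes to 19.5 kcal/mol. Going from B3LYP-D3(BJ)/def2-SVP to M06-2X/def2-TZVP//B3LYP-D3(BJ)/def2-SVP, in electronic energy in the gas phase, raises the barrier, counted from the minimum at the reactant end of the path, by 4.6 kcal/mol.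

For the last of them, on the same geometries, the calculation has a barrier in electronic energy above the minimum at the reactant end of the path at ωB97M-V/def2-TZVP//B3LYP-D3(BJ)/def2-SVP in the gas phase that comes to 56.9 kcal/mol. With it goes a reaction energy in electronic energy between the minima at the two ends of the path at ωB97M-V/def2-TZVP//B3LYP-D3(BJ)/def2-SVP in the gas phase that comes to 20.0 kcal/mol. Going from B3LYP-D3(BJ)/def2-SVP to ωB97M-V/def2-TZVP//B3LYP-D3(BJ)/def2-SVP, in electronic energy in the gas phase, raises the barrier, counted from the minimum at the reactant end of the path, by 4.4 kcal/mol.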